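What does it take to get from left to right in `Fc1c(F)c(F)c([N:7]=[N+:5]=[N-:6])c(F)c1F.C1CC1[C:8]#[CH:2]>>Fc1c(F)c(F)c(-[n:7]2[n:5][n:6][c:8](C3CC3)[cH:2]2)c(F)c1F`, and what does the transition state look like?

Seeing those structures, the forecaster reasoned that the pentafluorophenyl group on N7 would pull electron density out of the azide and would make the outer nitrogen N6 more electrophilic. It thought that this pull should bring the barrier below that of an unsubstituted aryl azide. The forecaster expected the cyclopropyl group to donate into the triple bond, and it expected the larger donor coefficient to land on C2. Here N6 would have to attack C8, and the forecaster reasoned that this mismatch should cost the path a little. From these points the forecaster arrived at a figure for the barrier above the separated molecules.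

Next came the lengths. The forecaster judged N7 to be the more nucleophilic end of the azide, and it judged C2 to be the more accessible alkyne carbon. It expected N7-C2 to be the shorter forming bond and N6-C8 the longer one. The forecaster pictured both partners as only mildly distorted, and it concluded that the transition state should be central.

Now let us go to the calculation, one question at a time.

As drawn, from left to right, this step is a 1,3-dipolar cycloaddition of an azide to an alkyne.

Partner A is `[N-:6]=[N+:5]=[N:7]c1c(F)c(F)c(F)c(F)c1F`, which bears N5, N6 and N7, and partner B is `[CH:2]#[C:8]C1CC1`, which bears C2 and C8. Read the labels with care: N7 carries the pentafluorophenyl ring, C8 carries the cyclopropyl ring and C2 carries a hydrogen. N7-C2 and N6-C8 are the two new bonds. The product holds a five-membered ring of three nitrogen atoms and two carbon atoms.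

Geometry comes next. The path runs in one stage, and the saddle point on it has a single imaginary frequency of 346i cm-1. Take the bond from the aryl-bearing nitrogen to the hydrogen-bearing carbon: the optimised structure has N7-C2 measuring 2.22 Å at the transition state. The forecast of 2.15 Å for N7-C2 was 0.07 Å too short, which counts as a hit. The other new bond appears with N6-C8 measuring 2.12 Å. The forecast of 2.30 Å for N6-C8 was 0.18 Å too long. Set side by side, N6-C8 at the transition state, 2.12 Å, is shorter than N7-C2, 2.22 Å. The forecast that N7-C2 would be the shorter forming bond does not hold. In the finished ring the calculation has N7-C2 measuring 1.37 Å at the product end of the path and N6-C8 measuring 1.37 Å.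

Now for the cost, which needs a convention: the setting, unless another is named: electronic energy with zero-point energy, ωB97M-V/def2-TZVP//B3LYP-D3(BJ)/def2-SVP, the gas phase, with a barrier measured from the separated molecules. Reshaping the two molecules has its price, and the electronic distortion energy of partner A at B3LYP-D3(BJ)/def2-SVP in the gas phase, 19.5 kcal/mol, is larger than that of partner B, 7.7 kcal/mol. Against that price stands an electronic interaction energy of -15.0 kcal/mol between the two distorted partners at the transition state at B3LYP-D3(BJ)/def2-SVP in the gas phase. The 19.5 kcal/mol of electronic energy to distort partner A, the 7.7 kcal/mol of electronic energy to distort partner B and the electronic interaction energy of -15.0 kcal/mol between them add up to the barrier of 12.2 kcal/mol in electronic energy above the separated molecules at B3LYP-D3(BJ)/def2-SVP in the gas phase. Over the whole step, from one side of the arrow to the other, the calculation arrives at a reaction energy of -66.4 kcal/mol between the separate, relaxed molecules of the two sides, in electronic energy with zero-point energy at ωB97M-V/def2-TZVP//B3LYP-D3(BJ)/def2-SVP in the gas phase. For the climb to the transition state it has a barrier that comes to 18.6 kcal/mol above the separated molecules, in electronic energy with zero-point energy at ωB97M-V/def2-TZVP//B3LYP-D3(BJ)/def2-SVP in the gas phase. The blind forecast of 25.0 kcal/mol for the barrier in electronic energy with zero-point energy above the separated molecules at ωB97M-V/def2-TZVP//B3LYP-D3(BJ)/def2-SVP in the gas phase was 6.4 kcal/mol too high.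

One question remains, the look of the transition state, and it needs a second convention: charges are IAO charges and bond orders are Wiberg bond orders in the IAO basis, at B3LYP-D3(BJ)/def2-SVP. Start with the orbitals of the two partners: the gap from the HOMO of partner A to the LUMO of partner B at B3LYP-D3(BJ)/def2-SVP, 7.8 eV, is larger than the gap from the HOMO of partner B to the LUMO of partner A at B3LYP-D3(BJ)/def2-SVP, 5.1 eV. How much charge crosses between them? Partner B has given up 0.08 e of charge at the transition state, and partner A has taken up 0.08 e of charge at the transition state. The new bonds stand at a bond order of 0.26 for N7-C2 at the transition state and a bond order of 0.32 for N6-C8. In the azide and the alkyne, the calculation has a bond order of 2.11 for N5-N6 and a bond order of 2.48 for C2-C8. How far have the new bonds come? N7-C2 has made 21% of its change in bond order, and N6-C8 has made 25% of its change in bond order. The two forming bonds have made 23% of their change in bond order on average, and the structure has a synchronicity of 0.93 at the transition state. The blind forecast that the transition state would be central does not hold: this is an early transition state.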